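Take the structure in front of you: `[F:6][c:1]1cc(c[c:8]([F:4])[c:10]1-[c:5]1[c:3](nc(c(=O)[n:7]1-[c:2]1ccc(cc1)Cl)-n1cccn1)[Cl:9])F`. You start at the pyrazole ring, which hangs from a six-membered ring on the carbon beside the carbonyl. Walk round that ring through its unlabelled nitrogen to C3, which carries Cl9, and go on to C5, the neighbour of N7. The chlorophenyl ring sits on N7 through C2. What moves? The trifluorophenyl ring turns about C5-C10. No bond forms or breaks: this is a biaryl-type turn through the plane. Of the four atoms beside the axis, C1 bears a fluorine, C8 bears a fluorine, C3 bears a chlorine and N7 bears an aryl ring. You will now read a blind forecast, then the calculation. Behind the structures and energies stands OrbMol v2, a neural network potential.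

The forecaster saw only the drawing and the motion. It read C5-C10 as hemmed in on both sides, with the fluorinated ring facing the chlorine on C3 and the chlorophenyl ring on N7. At the start it pictured that ring standing almost perpendicular to the six-membered ring, roughly face-to-face with the chlorophenyl ring, the electron-poor ring gaining a little from the richer one, and the unequal neighbours holding it just short of a right angle. In the flat form it saw two contacts endured at once: F4 pressed against the chlorine on C3, crowded and repulsive between lone pairs, and F6 pressed against C2, on a ring that stayed perpendicular and was itself jammed against the carbonyl side. It judged fluorine small enough to make each clash cheap, and it allowed relief through splayed angles and bending out of plane. Even so, it added the two contacts together and concluded that the rotation was slow.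

How far does the ring turn? The twist about C5-C10 is about 75° in the first minimum, 3° in the transition structure and about 75° in the second minimum. The guess of 80° for the twist at the start was about 5° too wide. The torsion angle C3-C5-C10-C1 measures -175° at the saddle. Which atoms meet on the way? In the flat form C3 lines up with C8, and N7 with C1. Where C3 passes C8, Cl9···F4 closes to 2.63 Å in the transition state. On the edge where N7 faces C1, the closest contact at the transition state is C2···F6 at 2.54 Å. What happens at the axis itself? At the saddle point C5-C10 is 1.49 Å; it is 1.48 Å in the first minimum and 1.48 Å in the second minimum. The angle N7-C5-C10 passes from 118° in the first minimum to 117° at the saddle point and to 118° in the second minimum.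

What does the turn cost? Gas-phase electronic energy is meant, measured from the starting minimum. The molecule makes a climb of 32.3 kcal/mol to the saddle point. The path began from one starting conformer. On the barrier the forecaster offered 27.0 kcal/mol, which is 5.3 kcal/mol too low. The potential mimics ωB97M-V in def2-TZVPD. How do the two minima compare? End minus start is 0.1 kcal/mol, too little to call one the lower. One ring is symmetric about the axis in the drawing, so a turn in the opposite sense brings equivalent atoms together; it was not computed.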